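Let us put the two amine oxides side by side on the board, `CC(C)C[CH2:6][CH2:8][N+:2](C)(C)[O-:3]` and `CN(C)C(=O)[CH2:6][CH2:8][N+:2](C)(C)[O-:3]`. In each, N2 carries two methyl groups and the oxide oxygen O3. N2 is bonded to the methylene carbon C8, and C8 is bonded to C6, which holds the hydrogen H6 that we care about. Both structures undergo the same bond changes: H6-O3 forms, H6-C6 breaks, C8-N2 breaks, and C6-C8 rises to a double bond. One product is the same on both boards, `CN(C)O`, and the other is the alkene. What we change is the group on C6: an isobutyl chain in one member, a dimethylcarbamoyl group in the other. That group stands directly on a reacting atom: C6 is the carbon whose bond to H6 breaks.

From the structures the forecaster reasoned that negative charge would build up on C6 as H6 moved toward O3. It expected the carbonyl of the dimethylcarbamoyl group to stabilise that charge by delocalisation onto its oxygen. It thought the carbonyl would also make H6 more acidic. The forecaster argued that the forming double bond would come into conjugation with the carbonyl. It judged that the isobutyl chain could offer none of this. The forecaster expected the dimethylcarbamoyl member to have the lower barrier, and it guessed a size for the gap.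

For the energies, barriers are counted from the reactant at its lowest located minimum; unless something else is named they are given in electronic energy, in the gas phase, at ωB97M-V/def2-TZVP//B3LYP-D3(BJ)/def2-SVP. The blind forecast that the dimethylcarbamoyl member would have the lower barrier holds: the barrier in electronic energy above the reactant at its lowest located minimum at ωB97M-V/def2-TZVP//B3LYP-D3(BJ)/def2-SVP in the gas phase for the isobutyl member, 28.8 kcal/mol, is higher than that for the dimethylcarbamoyl member, 16.5 kcal/mol. On the size of the gap, the blind forecast of 4.0 kcal/mol for the gap by which the dimethylcarbamoyl member would lie below the other, both barriers taken in electronic energy above the reactant at its lowest located minimum at ωB97M-V/def2-TZVP//B3LYP-D3(BJ)/def2-SVP in the gas phase, came out 8.3 kcal/mol too small. Setting one member beside the other, the barrier in electronic energy above the reactant at its lowest located minimum at ωB97M-V/def2-TZVP//B3LYP-D3(BJ)/def2-SVP in the gas phase of the dimethylcarbamoyl member lies 12.3 kcal/mol below that of the isobutyl member. Beside these stands a second pair of barriers: the barrier in electronic energy above the reactant at its lowest located minimum at B3LYP-D3(BJ)/def2-SVP in the gas phase for the dimethylcarbamoyl member, 11.7 kcal/mol, is lower than that for the isobutyl member, 18.9 kcal/mol.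

Now we go to the transition states, and for the bonds, bond orders are Wiberg bond orders in the IAO basis, at B3LYP-D3(BJ)/def2-SVP. We start at C6, the carbon with the group on it. H6-C6 at the transition state of the isobutyl member, 1.36 Å, is shorter than that bond at the transition state of the dimethylcarbamoyl member, 1.48 Å, and the share of its change in bond order that H6-C6 has made at the transition state of the isobutyl member, 51%, is smaller than that at the transition state of the dimethylcarbamoyl member, 60%. H6 goes to O3, and we look there next. H6-O3 at the transition state of the isobutyl member, 1.26 Å, is longer than that bond at the transition state of the dimethylcarbamoyl member, 1.17 Å, and the share of its change in bond order that H6-O3 has made at the transition state of the dimethylcarbamoyl member, 57%, is larger than that at the transition state of the isobutyl member, 49%. Then the nitrogen end, where C8-N2 breaks. C8-N2 at the transition state of the isobutyl member, 2.07 Å, is longer than that bond at the transition state of the dimethylcarbamoyl member, 1.69 Å, and the share of its change in bond order that C8-N2 has made at the transition state of the dimethylcarbamoyl member, 22%, is smaller than that at the transition state of the isobutyl member, 55%.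

Now each member on its own. H6-C6 and H6-O3 are about equally far along at the transition state of the isobutyl member, and at the transition state of the isobutyl member, C8-N2 and H6-C6 are about equally far along. Turning to the dimethylcarbamoyl member, H6-C6 and H6-O3 are about equally far along at the transition state of the dimethylcarbamoyl member. H6-C6 is further along than C8-N2 at the transition state of the dimethylcarbamoyl member, and at the transition state of the dimethylcarbamoyl member, C8-N2 is less advanced than H6-O3.

Where on the path do the two saddle points sit? The transition state is central in both members. And where does the step end? The reaction energy in electronic energy between the separate, relaxed molecules of the two sides at ωB97M-V/def2-TZVP//B3LYP-D3(BJ)/def2-SVP in the gas phase for the dimethylcarbamoyl member, 11.4 kcal/mol, is higher than that for the isobutyl member, 6.4 kcal/mol.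

Does the C8-N2 distance at the transition state go along with the barrier in this pair?

In this pair the lower barrier in electronic energy above the reactant at its lowest located minimum at ωB97M-V/def2-TZVP//B3LYP-D3(BJ)/def2-SVP in the gas phase goes with the shorter C8-N2 distance at the transition state.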